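Which bonds are new and which are gone in the step `CC[S:8]([CH2:1][CH3:9])=[N:4]S(=O)(=O)c1ccccc1Cl>>[CH2:9]=[CH2:1].CC[S:8][NH:4]S(=O)(=O)c1ccccc1Cl`?

The reactant `CC[S:8]([CH2:1][CH3:9])=[N:4]S(=O)(=O)c1ccccc1Cl` has two ethyl groups on its sulfur, S8, drawn alike, and the labels mark one of them as the one that reacts: C1 stands on S8 and C9 is the methyl end, with H9 among its three hydrogens. N4, drawn with a double bond to S8, bears a sulfonyl group whose sulfur carries an ortho-chlorophenyl ring.

The step drawn here, read from left to right, is a syn elimination of a sulfilimine over five centres, the nitrogen taking the beta hydrogen, giving an alkene and a sulfenamide.

The product side holds two molecules. One is the alkene `[CH2:9]=[CH2:1]`, built from the two carbons C1 and C9, each a methylene end with two hydrogens. The other is the sulfenamide `CC[S:8][NH:4]S(=O)(=O)c1ccccc1Cl`, in which S8 carries the remaining ethyl group and a single bond to N4, and N4 carries the former H9 beside the sulfonyl group. One bond forms: H9-N4 is the new N-H bond. Two bonds break: C1-S8 is lost from sulfur, and H9-C9 is lost from the methyl end. Between the two carbons, C9-C1 rises to a double bond. The five centres of the step are N4, S8, C1, C9 and H9, and the new bond joins the two ends of that chain.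

Energies, geometries and harmonic frequencies alike come from B3LYP-D3(BJ)/def2-SVP, gas phase; throughout this class one molecule becomes two; a reaction energy here is the product side's energy less the reactant side's, taken between the separate, relaxed molecules of the two sides. This step's reaction energy: 1.9 kcal/mol in electronic energy, -0.9 kcal/mol with zero-point energy; the correction is -2.8 kcal/mol. The correction is a change in zero-point energy, the energy that every vibration keeps even at absolute zero: where one molecule splits, some of its vibrations turn into translation and rotation of the two parts, which takes from the product side's zero-point energy. Whatever the class, over 8,900 computed steps in which one molecule becomes two, the largest with 27 non-hydrogen atoms, the corrections have their median at -3.7 kcal/mol; -5.0 kcal/mol to -2.4 kcal/mol holds four in five; where no class is known, the rule by the count of molecules serves: take 3.7 kcal/mol off the electronic reaction energy and keep a margin of 1.3 kcal/mol. Within the class, over 95 counted steps, the correction has its median at -2.6 kcal/mol; -3.0 kcal/mol to -2.3 kcal/mol holds four of five; this step's own correction lies inside that range. On a further step of the class the estimate of the reaction energy with zero-point energy is its electronic reaction energy less 2.6 kcal/mol, with a margin of 0.4 kcal/mol (how far that range reaches from its median: at least four in five of the counted steps stay within that margin); it is the correction's spread that the margin measures: how accurate the reaction energy is at this level is another matter. For this step the count of molecules alone leads to -1.8 kcal/mol, the calculation to -0.9 kcal/mol: a gap of 0.9 kcal/mol, inside the count's margin of 1.3 kcal/mol. By the class's median, 1.9 kcal/mol less 2.6 kcal/mol, the estimate for this step is -0.7 kcal/mol: a gap of 0.2 kcal/mol to the computed -0.9 kcal/mol, inside the class's margin of 0.4 kcal/mol; on this step the class's rule is the closer of the two. For steps of this kind the more reliable ωB97M-V/def2-TZVP puts the electronic reaction energy about 4 kcal/mol higher than B3LYP-D3(BJ)/def2-SVP does, which would make it about +6 kcal/mol for this step. With zero-point energy that makes about +3 kcal/mol, which is uphill, not downhill.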